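`c12n(C)cc(S[CH2:6][C:5]([NH:3][c:2]3cc(Cl)ccc3Cl)=[O:1])c2cccc1`

Start with what sits on either side of C5-N3. C5 carries the carbonyl oxygen O1 and the methylene C6, and that methylene runs through a sulfur to the indole, whose ring nitrogen bears a methyl group. N3 carries H3 and the aryl carbon C2 of a benzene ring with one chlorine beside C2 and a second chlorine meta to it.

`c12n(C)cc(S[CH2:6][C:5]([NH:3][c:2]3cc(Cl)ccc3Cl)=[O:1])c2cccc1`

What happens here is a rotation around the bond from carbon to nitrogen in an N-aryl amide. In the starting form C2 stands on the side of O1, and in the final form H3 does. The coordinates and energies rest on a neural network potential named OrbMol v2.

The forecaster worked from the drawing, the kind of step and a note on the starting form, with no number in hand. The start was judged especially comfortable, with the dichlorophenyl ring nearly coplanar with the amide, H3 near the ortho chlorine and perhaps the sulfur, and a ring hydrogen beside O1. At the end the ring was pictured opposite O1 and pressing on the methylene, where the ortho chlorine was thought to force a twist that gave up conjugation and those weak contacts, and the end was therefore placed above the start. The barrier was traced to breaking the overlap between the nitrogen lone pair and the carbonyl. The aryl group, competing for that lone pair, was taken to weaken the partial double bond, the chlorines to have a mixed effect, and the extra comfort of the start to add to the climb. At the saddle the forecaster pictured C5-N3 giving up its double-bond character as the nitrogen pyramidalised, stretching the bond toward single-bond length.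

OrbMol v2 imitates ωB97M-V with def2-TZVPD. Follow the two groups on N3 first. At the top of the barrier the torsion angle O1-C5-N3-H3 comes to 121°; it is about -175° in the starting form and about 5° in the final form. At the top of the barrier the dihedral angle O1-C5-N3-C2 comes to -104°; it is about -10° in the starting form and about -175° in the final form.

Energies are gas-phase electronic energy, measured from the first minimum. The path crosses a saddle point 11.5 kcal/mol above the start. The path was followed from one starting conformer. For the barrier the forecast was 17.0 kcal/mol, 5.5 kcal/mol too high. The end lies 4.2 kcal/mol below the start, which leaves 15.7 kcal/mol for the reverse step. For end minus start the guess stood at 5.0 kcal/mol, 9.2 kcal/mol too high.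

Now the bond itself. C5-N3 moves from 1.37 Å through 1.44 Å at the top of the barrier to 1.38 Å. For the axis at the transition state the guess stood at 1.43 Å, 0.01 Å too short. The angle sum at N3 is 359° in the starting form, about 345° at the top of the barrier and 360° in the final form. In the starting form C5-O1 is 1.21 Å, at the top of the barrier 1.20 Å, in the final form 1.21 Å, and C5-C6 runs from 1.52 Å in the starting form to 1.51 Å at the top of the barrier and to 1.51 Å in the final form. At the top of the barrier C2 and H3 straddle the carbonyl plane and lean away from O1. The group joined through C6-C5 turns as well, and N3-C2 turns as well on the way. Only one of the two paths over the top was computed.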